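`c1ccc(-[c:1]2[n:3][cH:7][cH:6][n:11][n:9]2)cc1.CS[CH:8]=[CH2:10]>>CS[C@@H:8]1[C@:1]2(c3ccccc3)[N:3]=[CH:7][C@@H:6]([N:11]=[N:9]2)[CH2:10]1`

`C[c:1]1[n:3][cH:7][cH:6][n:11][n:9]1.CS[CH:8]=[CH2:10]>>CS[C@@H:8]1[C@:1]2(C)[N:3]=[CH:7][C@@H:6]([N:11]=[N:9]2)[CH2:10]1`

The two reactions drawn here belong to one class: read from left to right, each is a Diels-Alder reaction of an azine with an alkene or allene.

The alkene is the same in both reactions: a two-carbon double bond, C8-C10, with a methylthio group on C8 and a methylene end at C10. The azine ring has the same skeleton in both as well: six atoms in the order C1, N3, C7, C6, N11, N9, three of them nitrogen, with one hydrogen each on C7 and C6. In the phenyl member and the methyl member alike, two new bonds form, C1-C8 and C6-C10, each joining a ring carbon to an alkene carbon. C1 and C6 stand opposite each other across the ring, so the alkene spans it. No bond breaks as drawn, and the six-membered ring stays closed. C8-C10 drops to a single bond. In the ring, C1-N3, C1-N9, C7-C6 and N11-C6 each drop to a single bond, while N3-C7 and N9-N11 each rise to a double bond. The one group that differs stands on C1: a phenyl group in the phenyl member, a methyl group in the methyl member. It therefore sits directly on an atom that gains a bond. Each product is a bicyclic compound with bridgeheads C1 and C6, joined by three two-atom bridges: N3 and C7, N9 and N11, C8 and C10. C1 in each product carries four single bonds: to N3, N9, C8 and the phenyl or methyl group.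

The barriers are given at B3LYP-D3(BJ)/def2-SVP, in the gas phase, all of them; either member's barrier starts from the separated molecules; gaps of 1.0 kcal/mol or less are left uncalled; both kinds of energy are computed on one set of geometries, optimised at B3LYP-D3(BJ)/def2-SVP, with the harmonic frequencies from there; a free energy here means 298.15 K and an ideal gas at 1 atm for every molecule; at the saddle point the two molecules move as one: of two molecules' translation and rotation only one molecule's is left, and the free energy counts that loss where the electronic energy does not. The phenyl member comes to a barrier of 13.1 kcal/mol in electronic energy, the methyl member to one of 17.7 kcal/mol: the two lie 4.6 kcal/mol apart, and the phenyl member has the lower barrier. The phenyl member's barrier stands at 29.1 kcal/mol and the methyl member's at 32.8 kcal/mol in free energy: the two lie 3.7 kcal/mol apart, and the phenyl member has the lower barrier. The phenyl member's barrier moves by +16.0 kcal/mol from electronic energy to free energy, the methyl member's by +15.1 kcal/mol; the methyl member's barrier less the phenyl member's makes a gap of +4.6 kcal/mol before the change and of +3.7 kcal/mol after, a move of 0.9 kcal/mol. For the 319 pairs counted in this class, which 277 reactions make up, the same change of the kind of energy moves a barrier by 15.9 kcal/mol in the median and a pair's gap by 0.6 kcal/mol, sizes without sign; eight of ten gaps move by 1.1 kcal/mol or less; 193 of the pairs have a gap that is called in electronic energy: in free energy the order is kept in 157 of these, turned round in none and too close to call in 36; this pair is among those counted. If a further pair of this class is in question, what the gap is in electronic energy serves as the estimate in free energy, and eight of ten stay within 1.1 kcal/mol of that; against a gap's 0.6 kcal/mol, a barrier's own median move is 15.9 kcal/mol: twice as much or more; none of these numbers says how accurate the harmonic treatment is. This pair's own move of the gap, 0.9 kcal/mol, lies within the 1.1 kcal/mol that covers eight cases of ten; and the order stands: the lower barrier is the phenyl member's in electronic energy and in free energy.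

How often such an estimate holds was counted on some computed cases of the class; for further cases it may hold less often.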